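What can be read off the drawing, before any calculation is trusted? The molecule `C[C:4]#[N+:6][CH2-:3]` carries a methyl group on C4 and a formal negative charge on C3, with a positively charged N6 between them. Its partner `C[C:2](C)=[CH:8]C1OCCO1` has two methyl groups on C2 and the 1,3-dioxolan-2-yl group on C8, the two carbons being joined by a double bond. In the second member, `C[C:2](C)=[CH:8]C(F)(F)F`, the trifluoromethyl group stands on C8 in that same place, and nothing else differs. The step as drawn is `C[C:4]#[N+:6][CH2-:3].C[C:2](C)=[CH:8]C1OCCO1>>C[C:4]1=[N:6][CH2:3][C@H:8](C2OCCO2)[C:2]1(C)C`. Two bonds form, C4-C2 and C3-C8, and C2-C8 drops to a single bond, while C4-N6 drops from a triple to a double bond. The one change sits directly on an atom that gains a bond, and C2, at the other end of the double bond, is the same in both members.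

What could a group in that position do to the step? The forecaster reasoned that electron density would flow from C3 into the empty orbital of the alkene. It reasoned that anything that lowered that orbital would lower the barrier. To the forecaster, the three fluorines of the group on C8 would pull density out of the double bond. The acetal carbon with its two oxygens was thought to pull far more weakly. The forecaster expected the trifluoromethyl member to have the lower barrier, and it guessed a definite size for the gap.

Here the level is ωB97M-V/def2-TZVP//B3LYP-D3(BJ)/def2-SVP in the gas phase, energies are told in electronic energy and a barrier is measured from the separated molecules, save where something else is named. The blind forecast that the trifluoromethyl member would have the lower barrier holds: the barrier in electronic energy above the separated molecules at ωB97M-V/def2-TZVP//B3LYP-D3(BJ)/def2-SVP in the gas phase for the trifluoromethyl member, 4.0 kcal/mol, is lower than that for the 1,3-dioxolan-2-yl member, 6.6 kcal/mol. On the size of that gap, the blind forecast of 2.5 kcal/mol for the gap by which the trifluoromethyl member would lie below the other, both barriers taken in electronic energy above the separated molecules at ωB97M-V/def2-TZVP//B3LYP-D3(BJ)/def2-SVP in the gas phase, came out 0.1 kcal/mol too small, which counts as a hit. In the calculation, the barrier in electronic energy above the separated molecules at ωB97M-V/def2-TZVP//B3LYP-D3(BJ)/def2-SVP in the gas phase of the 1,3-dioxolan-2-yl member lies 2.6 kcal/mol above that of the trifluoromethyl member.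

Where in the two transition states can a difference be found at all? Bond orders are Wiberg bond orders in the IAO basis and charges are IAO charges, at B3LYP-D3(BJ)/def2-SVP. The changed atom is C8, and the new bond at that atom is C3-C8. How long is it in the two members? C3-C8 at the transition state of the 1,3-dioxolan-2-yl member, 2.52 Å, is shorter than that bond at the transition state of the trifluoromethyl member, 2.61 Å. The next bond to ask about is C4-C2, which closes at the dimethyl end of the alkene. C4-C2 at the transition state of the trifluoromethyl member, 2.36 Å, is shorter than that bond at the transition state of the 1,3-dioxolan-2-yl member, 2.42 Å. Do the two new bonds stand alike within one member? C4-C2 at the transition state of the trifluoromethyl member, 2.36 Å, is shorter than C3-C8, 2.61 Å, and C3-C8 at the transition state of the 1,3-dioxolan-2-yl member, 2.52 Å, is longer than C4-C2, 2.42 Å. How far has each bond come in the 1,3-dioxolan-2-yl member? C4-C2 and C3-C8 are about equally far along at the transition state of the 1,3-dioxolan-2-yl member. And where on the path do the two saddle points stand? The transition state is early in both members.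

What of the charge on the atom that carries the change? The charge on C8 at the transition state of the 1,3-dioxolan-2-yl member, -0.21 e, is more positive than that at the transition state of the trifluoromethyl member, -0.28 e. Elsewhere among the reacting atoms, the two members are about the same in the charge on C3 and the charge on C2, all at the transition state. Where does the step end, once both bonds have formed? The reaction energy in electronic energy between the separate, relaxed molecules of the two sides at ωB97M-V/def2-TZVP//B3LYP-D3(BJ)/def2-SVP in the gas phase for the trifluoromethyl member, -78.4 kcal/mol, is higher than that for the 1,3-dioxolan-2-yl member, -79.5 kcal/mol.

Does the C4-C2 distance at the transition state go along with the barrier here?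

In this pair the lower barrier in electronic energy above the separated molecules at ωB97M-V/def2-TZVP//B3LYP-D3(BJ)/def2-SVP in the gas phase goes with the shorter C4-C2 distance at the transition state.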